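Two methyl groups and a para-fluorophenyl group sit on the reacting carbons in `C[C:4]#[N+:1][CH2-:7].C[C:6]#[C:9]c1ccc(F)cc1>>C[C:4]1=[N:1][CH2:7][C:9](c2ccc(F)cc2)=[C:6]1C`. The step drawn here, read from left to right, is a 1,3-dipolar cycloaddition of a nitrile ylide to an alkyne. The reacting chain of the nitrile ylide runs from C4 through N1 to C7. C4 bears a methyl group and is the carbon of the carbon-nitrogen triple bond; N1 carries a formal positive charge; C7 is a methylene end with a formal negative charge. The alkyne has its triple bond between C6 and C9, with a methyl group on C6 and the para-fluorophenyl group on C9. The product side holds a single molecule, a five-membered ring of C4, N1, C7, C9 and C6 with no formal charges. Two bonds are new: C4-C6 forms between the two methyl-bearing carbons, and C7-C9 forms between the methylene end and the aryl-bearing carbon. The drawing shows no bond broken outright. C6-C9, triple in the alkyne, stands as a double bond in the ring, and the carbon-nitrogen triple bond of the ylide also stands as a ring double bond. C7 is the only ring atom bearing hydrogen. By reaction energy is meant the difference between the separate, relaxed molecules of the two sides; both levels are run on one set of geometries, from B3LYP-D3(BJ)/def2-SVP; the comparison is of electronic energies in the gas phase. From M06-2X/def2-TZVP to ωB97M-V/def2-TZVP this step's reaction energy goes from -89.7 kcal/mol to -94.9 kcal/mol, a shift of -5.2 kcal/mol. Among the 296 steps counted for this class, shifts run from -5.7 kcal/mol to -4.2 kcal/mol in eight cases of ten, with a median of -4.8 kcal/mol; this step, one of those counted, lies inside that span. With a further step of this class in hand, take 4.8 kcal/mol off the value at M06-2X/def2-TZVP, and the result estimates that step's reaction energy at ωB97M-V/def2-TZVP; 0.9 kcal/mol is the margin, as far as that span reaches from the median; such a margin covers the move from one level to the other and says nothing of the error left at the second. For this step the rule yields -89.7 kcal/mol less 4.8 kcal/mol, that is -94.5 kcal/mol; the calculation at ωB97M-V/def2-TZVP has -94.9 kcal/mol, 0.4 kcal/mol away, inside the margin.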